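The forecaster had before it the drawn structures of one step, `C=[C:7]1C[CH:1]1[N:6]=[N+:3]=[N-:8]>>C=[C:7]1C[CH:1]=[N:6][N:3]=[N:8]1`, the bonds that change, and the method to be used; it had no energy, no distance and no bond order from the calculation. What the drawings show is quickly told. In the reactant `C=[C:7]1C[CH:1]1[N:6]=[N+:3]=[N-:8]` a ring of three carbon atoms carries a methylene group outside the ring on C7 and an azide group on C1, attached through N6. In the product `C=[C:7]1C[CH:1]=[N:6][N:3]=[N:8]1` the ring has six members, three of them adjacent nitrogen atoms. C7-C1 breaks, and C7-N8 forms. C1-N6, drawn single in the reactant, rises to a double bond, and N3-N6 drops from a double to a single bond. The methylene group on C7 is drawn unchanged on both sides.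

From these structures the forecaster reasoned that the opening of the small ring and the new chain of double bonds in the product would push the step along. Against this it reasoned that the azide would have to bend and that the breaking bond would have to stretch before N8 could come within reach of C7. The forecaster judged that C7 would carry charge or radical character poorly, and it thought that N8 would be a weak nucleophile. On this reasoning it expected a barrier that would not be easy to cross. For the geometry it expected the carbon-carbon bond to be stretched well beyond its starting length, and it expected the new carbon-nitrogen contact to be still long at the saddle point. The whole arrangement, in the forecaster's view, would lie midway between the two minima.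

The geometry comes up for review at the outset. At the saddle point the reacting atoms form a ring of five atoms, and along the path the bonds change in one stage. The optimised structures have C7-C1 at 1.47 Å at the reactant end of the path as the starting value of the ring bond. At the saddle point the calculation finds C7-C1 at 1.66 Å at the transition state. On this distance, the forecast of 2.05 Å for C7-C1 is 0.39 Å longer than the calculated value. The nitrogen end of the azide gives C7-N8 at 1.97 Å, to be set beside C7-N8 at 1.42 Å at the product end of the path. The blind forecast of 2.15 Å for C7-N8 at the transition state is 0.18 Å longer than the calculated value.

The energy needs its convention: the level is M06-2X/def2-TZVP//B3LYP-D3(BJ)/def2-SVP in the gas phase and the energies are given in electronic energy, unless something else is named; a barrier is counted from the minimum at the reactant end of the path. The two ends of the path are separated by a -14.6 kcal/mol reaction energy in electronic energy between the minima at the two ends of the path at M06-2X/def2-TZVP//B3LYP-D3(BJ)/def2-SVP in the gas phase. As a check on the method, the same structures give a barrier in electronic energy above the minimum at the reactant end of the path at B3LYP-D3(BJ)/def2-SVP in the gas phase that comes to 46.8 kcal/mol. A second functional yields a barrier in electronic energy above the minimum at the reactant end of the path at ωB97M-V/def2-TZVP//B3LYP-D3(BJ)/def2-SVP in the gas phase that comes to 48.4 kcal/mol. The value to which the verdict refers is a barrier in electronic energy above the minimum at the reactant end of the path at M06-2X/def2-TZVP//B3LYP-D3(BJ)/def2-SVP in the gas phase that comes to 51.4 kcal/mol. For the height of the step, the blind forecast of 31.0 kcal/mol for the barrier in electronic energy above the minimum at the reactant end of the path at M06-2X/def2-TZVP//B3LYP-D3(BJ)/def2-SVP in the gas phase lies 20.4 kcal/mol under the calculated value.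

There remains the question of where the saddle point lies between its two minima. For the analysis of the electron density, the charges are IAO charges and the bond orders are of Wiberg's kind, in the IAO basis, at B3LYP-D3(BJ)/def2-SVP. The analysis at the saddle point shows C7-N8 with a bond order of 0.49 at the transition state and C7-C1 with a bond order of 0.69. Within the azide unit it has N3-N8 with a bond order of 2.00 and N3-N6 with a bond order of 1.38, and next to it C1-N6 with a bond order of 1.21. Expressed as progress, C7-N8 stands at 45% of its change in bond order, and C7-C1 stands at 30% of its change in bond order. On average the two forming and breaking bonds stand at 38% of their change in bond order. Regarding the position along the path, the blind forecast that the transition state would be central does not hold: this is an early transition state.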